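`C=C/[CH:6]=[CH:5]\[CH:2]=[CH:4]/[CH2:7]N(C)C(C)=O>>C=C[CH2:6]/[CH:5]=[CH:2]\[CH:4]=[CH:7]\N(C)C(C)=O`

`C=C/[CH:6]=[CH:5]\[CH:2]=[CH:4]/[CH2:7]c1ccoc1>>C=C[CH2:6]/[CH:5]=[CH:2]\[CH:4]=[CH:7]\c1ccoc1`

One class holds both reactions shown: taken from left to right as drawn, either one is a [1,5]-sigmatropic hydrogen shift.

A single group is all that separates the two structures: the acetyl(methyl)amino member has that group on C7, bound through its nitrogen, and the 3-furyl member has a furan ring there, bound through a ring carbon. On the left-hand side of each reaction stands an open chain with three carbon-carbon double bonds in a row, ending in C7, a saturated carbon that holds H7 and the group. On the right-hand side stands an open chain in which C6 is the saturated carbon, with a vinyl end on one side of it and a run of two double bonds, ending at C7, on the other. For both members the right-hand side has the C6-H7 bond, and the C7-H7 bond is gone. C7-C4 rises to a double bond, and so does C2-C5. C4-C2 drops to a single bond, and so does C5-C6. The changed group sits directly on C7, an atom whose bonds change, on both sides of the reaction: at a saturated carbon on the left-hand side, at a doubly bonded carbon on the right-hand side.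

Gas phase and electronic energy are common to the four reaction energies; one definition serves both members: right-hand side less left-hand side, taken between the reactant and the product, each at its lowest located minimum; which member has the lower, that is the more negative, reaction energy is said only for differences above 1.0 kcal/mol; the same structures, those optimised at B3LYP-D3(BJ)/def2-SVP, are used at both levels.

At M06-2X/def2-TZVP, -3.3 kcal/mol is computed as the reaction energy of the acetyl(methyl)amino member, -0.3 kcal/mol as that of the 3-furyl member: a difference of 3.0 kcal/mol, and the acetyl(methyl)amino member lies lower.

The acetyl(methyl)amino member has a reaction energy of -3.0 kcal/mol at ωB97M-V/def2-TZVP, the 3-furyl member one of -0.3 kcal/mol: a difference of 2.7 kcal/mol, and the acetyl(methyl)amino member lies lower.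

The 3-furyl member's reaction energy less the acetyl(methyl)amino member's equals the energy of an exchange on paper, in which the 3-furyl member's reaction runs forwards and the acetyl(methyl)amino member's backwards.

As the level changes, the acetyl(methyl)amino member's reaction energy shifts by +0.3 kcal/mol, the 3-furyl member's by 0.0 kcal/mol; that takes the difference from +3.0 kcal/mol to +2.7 kcal/mol: a change of 0.3 kcal/mol.

In this class, where 243 pairs of 139 reactions are counted, a pair's difference changes by a median of 0.2 kcal/mol, against 0.6 kcal/mol for a reaction energy alone, both as sizes; in eight pairs out of ten the change is 0.6 kcal/mol or less; 125 pairs can be ranked at M06-2X/def2-TZVP, and at ωB97M-V/def2-TZVP the ranking is unchanged in 118, reversed in none and lost, as too close, in 7; the pairs counted for the class include this pair.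

If a pair is a new one of this class, take the difference as it stands at M06-2X/def2-TZVP and use that value at ωB97M-V/def2-TZVP: eight pairs out of ten stay within 0.6 kcal/mol; in 118 of the 125 ranked pairs the lower member stays the same; a difference changes by 0.2 kcal/mol in the median, a reaction energy on its own shifts by 0.6 kcal/mol: at least twice as much; the counts compare one setting with the other and give no verdict on either level.

This pair's own difference changes by 0.3 kcal/mol between the two settings, within the rule's 0.6 kcal/mol; and the acetyl(methyl)amino member keeps the lower reaction energy from M06-2X/def2-TZVP to ωB97M-V/def2-TZVP.

How often such an estimate holds was counted on some computed cases of the class; for further cases it may hold less often.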